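When people quote "the barrier" of `CCC/[C:3](C)=[S+:4]/[O-:8].FC(F)C[C:9]#[CH:1]>>CCC[C@:3]1(C)[S:4][O:8][CH:1]=[C:9]1CC(F)F`, which number do they mean, given that one saddle point can carry several?

Begin with the bonds. Two new bonds have to be made: C3-C9 forms between the carbon of the sulfine and the inner alkyne carbon, and O8-C1 forms between the oxygen and the end carbon of the alkyne, the one that carries hydrogen. Nothing on the drawing breaks outright. C3-S4 drops to a single bond, and C9-C1 is a triple bond on the left and a double bond on the right. S4 carries a formal plus and O8 a formal minus on the left, and both are neutral on the right. C3 keeps its methyl and propyl groups, and C9 keeps its difluoroethyl group. The new ring of `CCC[C@:3]1(C)[S:4][O:8][CH:1]=[C:9]1CC(F)F` has five atoms as drawn: C3, S4, O8, C1 and C9.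

As drawn, from left to right, this step is a 1,3-dipolar cycloaddition of a sulfine (a thiocarbonyl oxide) to an alkyne. This sulfine has two forms, and this step starts from the one with the larger group on carbon across from the oxygen; its barrier and reaction energy count from that form alone.

Your question now has three parts. How high does the saddle point stand above the separated molecules? How far does that figure move when the method changes on the same structures? And where does the step end?

For what comes next, unless something else is named, an energy here is an electronic energy at ωB97M-V/def2-TZVP on geometries from B3LYP-D3(BJ)/def2-SVP in the gas phase and a barrier is counted from the separated molecules. For the height of the saddle point, the calculation arrives at a 25.6 kcal/mol barrier at ωB97M-V/def2-TZVP//B3LYP-D3(BJ)/def2-SVP in the gas phase, in electronic energy, above the separated molecules.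

Now hold the structures still and change only the method that evaluates them. Level after level on the same structures (the saddle point and the minima on both sides, from B3LYP-D3(BJ)/def2-SVP), the barrier in electronic energy above the separated molecules in the gas phase reads 15.8 kcal/mol at B3LYP-D3(BJ)/def2-SVP, 23.6 kcal/mol at B3LYP/6-31G(d), 23.9 kcal/mol at B3LYP-D3(BJ)/def2-TZVP, 20.4 kcal/mol at ωB97X-D/def2-SVP and 25.6 kcal/mol at ωB97M-V/def2-TZVP. Each figure belongs to the same saddle point, and each goes with its level named beside it.

The geometry's own level can serve as the reference for three comparisons. In the first comparison, set against B3LYP-D3(BJ)/def2-SVP, B3LYP/6-31G(d)//B3LYP-D3(BJ)/def2-SVP raises the barrier, counted from the separated molecules, by 7.8 kcal/mol; both barriers are in electronic energy in the gas phase. In the second, set against B3LYP-D3(BJ)/def2-SVP, B3LYP-D3(BJ)/def2-TZVP//B3LYP-D3(BJ)/def2-SVP raises the barrier, counted from the separated molecules, by 8.1 kcal/mol; both barriers are in electronic energy in the gas phase. In the third, set against B3LYP-D3(BJ)/def2-SVP, ωB97X-D/def2-SVP//B3LYP-D3(BJ)/def2-SVP raises the barrier, counted from the separated molecules, by 4.6 kcal/mol; both barriers are in electronic energy in the gas phase.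

That leaves the end of the path. Where does the step lead? The path ends with a reaction energy of -52.8 kcal/mol at B3LYP-D3(BJ)/def2-SVP in the gas phase, in electronic energy, between the minima at the two ends of the path. The step shows a reaction energy of -42.7 kcal/mol at ωB97M-V/def2-TZVP//B3LYP-D3(BJ)/def2-SVP in the gas phase, in electronic energy, between the minima at the two ends of the path.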